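The question: in `C/[N:9]=[CH:4]\C.N#[C:5][NH:3]N>>C[N:9]([C:5]#N)[CH:4](C)[NH:3]N`, which bonds change, how far is the barrier of the step corrected, and what margin belongs on a further step of its class?

C4-N3 and N9-C5 have to be made and N3-C5 has to be broken, while C4-N9 drops to a single bond. The steps of one class all share one pattern of changing bonds between the same elements; in this step two carbon-nitrogen bonds form, a carbon-nitrogen bond breaks and a carbon-nitrogen double bond becomes a single bond; the members are steps that start from two molecules, taken from a public data set and computed anew. Membership goes by the changing bonds and by which of them share an atom, not by what else the molecules bear; the largest member has 10 non-hydrogen atoms.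

The imine `C/[CH:4]=[N:9]\C` carries its carbon-nitrogen double bond between C4 and N9. C4 bears a methyl group and a hydrogen, and N9 bears a methyl group. The partner `N#[C:5][NH:3]N` is a hydrazine with a cyano group on one nitrogen. C5 is the carbon of that cyano group, triply bonded to its own nitrogen and singly bonded to N3, and N3 bears a hydrogen and an amino group. The imine offers C4 and N9 as its reacting atoms, and the partner offers N3 and C5. N3 is the atom that bonds to C4, and C5 is the atom that bonds to N9. At the saddle point these four atoms make up a ring of four atoms. In the product `C[CH:4]([NH:3]N)[N:9](C)[C:5]#N`, the cyano group stands on N9, which has three single bonds: to its methyl group, to C4 and to C5. C4 is a saturated carbon bearing a methyl group, a hydrogen, N9 and N3. N3 bears C4 in place of C5.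

Both barriers count from the separated molecules, at B3LYP-D3(BJ)/def2-SVP, with geometries and harmonic frequencies of that level, as ideal gases at 298.15 K and 1 atm each; in this class two molecules meet at the saddle point. To the electronic barrier are added the changes in zero-point energy and thermal enthalpy and the entropy term, which is minus the temperature times the change in entropy. The electronic barrier of this step, 40.9 kcal/mol, becomes 55.0 kcal/mol in free energy: the correction amounts to +14.1 kcal/mol. Two molecules become one unit at the saddle point, so free motion turns into vibration: the entropy term alone comes to +13.6 kcal/mol. The class is counted over 102 steps: their median correction is +13.9 kcal/mol, and four in five of them fall between +12.0 kcal/mol and +15.1 kcal/mol; the step told here lies inside that range. To estimate a further step of this class, add 13.9 kcal/mol to its electronic barrier and expect to be within 1.9 kcal/mol, as for at least four in five counted steps. The rule's answer for this step is 54.8 kcal/mol, the calculated barrier 55.0 kcal/mol; they part by 0.2 kcal/mol: inside the margin.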